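In `C[C@@:8](N)([CH2:1]O)[CH2:4][O:9]O>>C[C@:8](N)([O:9]O)[CH2:4][CH2:1]O`, which bonds change, and what does the calculation say about the barrier of this step?

A carbon-carbon bond forms, a carbon-oxygen bond forms, a carbon-carbon bond breaks and a carbon-oxygen bond breaks: this step and the other members of its class, steps that start from one molecule, taken from two public data sets and computed anew, share this pattern of bonds. The class takes in which changing bonds share an atom and leaves out all else in a structure; in size the members go up to 10 non-hydrogen atoms.

Take the bonds by their labels: C4-C1 and C8-O9 are the two that form, and C8-C1 and C4-O9 are the two that break. The reactant is a single neutral, open-chain molecule, a hydroperoxide. C8 is a quaternary carbon with four different substituents: a methyl group, an amino group, the methylene carbon C1 with its hydroxyl group, and the methylene carbon C4. C1 and C4 each carry two hydrogens. C4 also carries O9, and O9 is bonded to a second oxygen that ends in a hydrogen, so the hydroperoxy group stands on C4. In the step, C1 and O9 exchange their positions between C8 and C4. At the saddle point the reacting atoms C1, C4, O9 and C8 form a ring of four atoms. In the product, C8 bears O9 and thus the hydroperoxy group, beside its methyl and amino groups, while C4 bears C1, which gives C8 a hydroxyethyl arm.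

In this class one molecule passes through the saddle point; level, geometries and harmonic frequencies: B3LYP-D3(BJ)/def2-SVP, gas phase; both barriers count from the minimum at the reactant end of the path. At absolute zero the vibrations still hold energy, the zero-point energy; its change up to the saddle point corrects the electronic barrier. The electronic barrier of this step, 81.5 kcal/mol, becomes 77.5 kcal/mol with zero-point energy: the correction amounts to -4.0 kcal/mol. Four in five of 92 counted steps of the class show a correction from -5.2 kcal/mol to -3.1 kcal/mol, median -4.3 kcal/mol; this step's correction lies inside that range. On a further step of the class take 4.3 kcal/mol off the electronic barrier and keep a margin of 1.2 kcal/mol: that held in at least four of five counted steps. Tried on this step: 81.5 kcal/mol with 4.3 kcal/mol taken off comes to 77.2 kcal/mol; the calculation gives 77.5 kcal/mol: 0.3 kcal/mol off, inside the margin.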